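I start with what is drawn. The reactant is `CC(C)=NNC=O`, with labels `C[C:1](C)=[N:8]N[CH:7]=[O:3]`. C1 bears two methyl groups and is doubly bonded to N8. N8 is joined to a second nitrogen that carries a hydrogen. That nitrogen is joined to C7, the formyl carbon, which has one hydrogen and a double bond to O3. The product is `CC1(C)OC2NN21`.

Now the bonds. C7-N8 forms. C1-O3 forms. C7-O3 drops to a single bond. C1-N8 drops to a single bond. C1, N8, C7 and O3 make a ring of four atoms. C7, N8 and the hydrogen-bearing nitrogen make a ring of three atoms. The two rings share the new bond C7-N8. The reacting atoms at the transition state also form a ring of four atoms.

What would one expect from this alone? The forecaster reasoned that C1 would be the electrophilic end of the imine and that O3 would be the nucleophilic centre of the formyl group. It reasoned that joining these two through the hydrazide nitrogen would be a closure easy to reach. Closing the ring of three atoms directly should be the harder move, in the forecaster's view. The forecaster concluded that C1-O3 would change before C7-N8. It pictured the two bonds as strongly staggered, so that the path would run in two stages. The forecaster judged that the bicyclic product would lie high above the reactant, so the transition state should be late. It argued that the loss of both double bonds and the small rings would make the barrier very high.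

I need conventions before any number. For the energies, the level is B3LYP-D3(BJ)/def2-SVP in the gas phase and the energies are given in electronic energy, unless something else is named; a barrier is counted from the minimum at the reactant end of the path. For the bonds, by bond order is meant the Wiberg bond order in the IAO basis, by charge the IAO charge.

I step onto the path at the reactant end and look at the two new contacts. 3% into the stretch of the path in which the bonds change, the electronic energy at B3LYP-D3(BJ)/def2-SVP in the gas phase stands at 48.9 kcal/mol above the minimum at the reactant end of the path; C7-N8 is 1.97 Å long (bond order 0.12), C1-O3 is 2.55 Å long (0.05).

Which of the two contacts moves on from here? On the sequence: the blind forecast that C1-O3 would change before C7-N8 along the path does not hold: along the path C1-O3 lags behind C7-N8.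

Does the path pause anywhere between the two closures? On its shape: the forecast that the path would run in two stages does not hold: the path has a single stage.

Next I look for the top. The calculation places it like this: the transition state comes at 58% of the stretch of the path in which the bonds change. On its position: the blind forecast that the transition state would be late does not hold: judged by how far the bond changes have come, the transition state is central.

How high is the top? The calculation gives a barrier of 76.4 kcal/mol in electronic energy above the minimum at the reactant end of the path at B3LYP-D3(BJ)/def2-SVP in the gas phase. On the same geometries it gives a barrier of 70.8 kcal/mol in electronic energy above the minimum at the reactant end of the path at ωB97M-V/def2-TZVP//B3LYP-D3(BJ)/def2-SVP in the gas phase. On the height: the blind forecast of 58.0 kcal/mol for the barrier in electronic energy above the minimum at the reactant end of the path at B3LYP-D3(BJ)/def2-SVP in the gas phase came out 18.4 kcal/mol too low.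

I go on past the top. What is left to look at is the carbon-oxygen contact that closes the ring of four atoms, and the energy that remains in the bicycle. 96% into the stretch of the path in which the bonds change, the electronic energy at B3LYP-D3(BJ)/def2-SVP in the gas phase stands at 59.7 kcal/mol above the minimum at the reactant end of the path; C7-N8 is 1.45 Å long (bond order 0.93), C1-O3 is 1.67 Å long (0.78).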